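Start with the bonds in `FC(F)(F)[C:8]#[CH:3].Cl[B:4](c1ccccc1)[Cl:7]>>FC(F)(F)/[C:8](=[CH:3]/[B:4](Cl)c1ccccc1)[Cl:7]`: C3-B4 forms, C8-Cl7 forms, and B4-Cl7 breaks. Where do these atoms sit? C3 is the alkyne carbon that carries the hydrogen, C8 is the alkyne carbon that carries the trifluoromethyl group, and B4 holds a phenyl ring and two chlorines. So Cl7 moves from boron to C8, and boron ends up on C3. The link C3-C8, triple in the alkyne, is drawn double in the product. The phenyl ring and the second chlorine stay on B4. The step drawn here, read from left to right, is a haloboration of an alkyne, boron and the halogen adding to one side over four centres.

Now put some questions to yourself. How high is the saddle point of this step? Does that height keep its value when you change the kind of energy? And from which zero do you count it? You need a convention before you can quote a value. For this case, the level is ωB97M-V/def2-TZVP//B3LYP-D3(BJ)/def2-SVP in the gas phase, the energies are given in electronic energy and a barrier is counted from the separated molecules, unless something else is named.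

On that footing the step has a barrier of 25.6 kcal/mol above the separated molecules, in electronic energy at ωB97M-V/def2-TZVP//B3LYP-D3(BJ)/def2-SVP in the gas phase. Is that the barrier? It is one number of several for one and the same saddle point. Walk up the ladder of energies with me.

Take zero-point energy on board and you arrive at a barrier of 25.6 kcal/mol above the separated molecules, in electronic energy with zero-point energy at ωB97M-V/def2-TZVP//B3LYP-D3(BJ)/def2-SVP in the gas phase. Enthalpy is the next rung, with a barrier of 25.4 kcal/mol above the separated molecules, in enthalpy at ωB97M-V/def2-TZVP//B3LYP-D3(BJ)/def2-SVP in the gas phase. What about free energy? The harmonic treatment gives a barrier of 37.0 kcal/mol above the separated molecules, in free energy (harmonic, 1 atm) at ωB97M-V/def2-TZVP//B3LYP-D3(BJ)/def2-SVP in the gas phase. Treat the low modes after Grimme and the calculation reports a barrier of 38.3 kcal/mol above the separated molecules, in free energy (low modes after Grimme, 1 atm) at ωB97M-V/def2-TZVP//B3LYP-D3(BJ)/def2-SVP in the gas phase.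

One choice is still open to you. The standard state is the reference concentration at which each dissolved species is taken to stand when its free energy is quoted. With the harmonic treatment, the molar standard state brings a barrier of 35.1 kcal/mol above the separated molecules, in free energy (harmonic, 1 M) at ωB97M-V/def2-TZVP//B3LYP-D3(BJ)/def2-SVP in the gas phase. The low modes after Grimme, on that same standard state, bring a barrier of 36.4 kcal/mol above the separated molecules, in free energy (low modes after Grimme, 1 M) at ωB97M-V/def2-TZVP//B3LYP-D3(BJ)/def2-SVP in the gas phase.

Now the zero itself. From where do you start the count? You can take the two partners as separated molecules, or as the complex that they form at the reactant end of the path. The second zero gives a barrier of 29.4 kcal/mol above the complex of the two partners, in electronic energy at ωB97M-V/def2-TZVP//B3LYP-D3(BJ)/def2-SVP in the gas phase. Its free-energy counterpart is a barrier of 32.1 kcal/mol above the complex of the two partners, in free energy (harmonic, 1 M) at ωB97M-V/def2-TZVP//B3LYP-D3(BJ)/def2-SVP in the gas phase. How far apart do the two zeros lie? Counted from the complex of the two partners the barrier in electronic energy at B3LYP-D3(BJ)/def2-SVP in the gas phase is 5.8 kcal/mol higher than counted from the separated molecules. Keep basis-set superposition in mind: with a double-zeta basis, partners that sit close use each other's basis functions, so the complex and the saddle point both come out a few kcal/mol too low relative to the separated molecules.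

Where does the step lead? The step has a reaction energy that comes to -16.3 kcal/mol between the minima at the two ends of the path, in electronic energy at ωB97M-V/def2-TZVP//B3LYP-D3(BJ)/def2-SVP in the gas phase. The path shows a reaction energy that comes to -16.9 kcal/mol between the minima at the two ends of the path, in electronic energy at B3LYP-D3(BJ)/def2-SVP in the gas phase.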